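`CN(C)C(=O)[C:4]1=[CH:7][C@@H:6](C)[O:1]1>>CN(C)C(=O)[C:4](/[CH:7]=[CH:6]/C)=[O:1]`

`C[Si](C)(C)[C:4]1=[CH:7][C@@H:6](C)[O:1]1>>C[Si](C)(C)[C:4](/[CH:7]=[CH:6]/C)=[O:1]`

Each of the two reactions drawn here, read from left to right, is a four-electron ring opening of a 2H-oxete.

The two structures differ at one atom. In the dimethylcarbamoyl member, C4 carries a carbonyl carbon bearing a dimethylamino group; in the trimethylsilyl member, C4 carries a silicon with three methyl groups on it. The rest of the two molecules is the same: a four-membered ring of O1, C4, C7 and C6, with a double bond between C4 and C7 and a methyl group on C6, which is the stereocentre. Reading across the arrow, O1-C6 breaks and the ring opens to a chain; no new bond forms between atoms that were apart. As drawn, O1-C4 rises to a double bond, C7-C6 rises to a double bond, and C4-C7 drops to a single bond. The changed group stands on C4, a ring atom directly next to O1, which is one end of the breaking bond. C6, the other end, lies two bonds from C4 either way round the ring. The product of the dimethylcarbamoyl member is an open-chain alpha-keto amide, and that of the trimethylsilyl member is an acylsilane. In each product, C4 is a ketone carbon that keeps its group and is joined to C7, and the C7-C6 double bond is drawn E, with the methyl group on C6.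

One set of geometries, from B3LYP-D3(BJ)/def2-SVP, serves both levels; the two barriers have one kind of zero: the reactant at its lowest located minimum; a gap is called only where it is larger than 1.0 kcal/mol; the barriers are told in electronic energy, in the gas phase.

The dimethylcarbamoyl member's barrier stands at 22.8 kcal/mol and the trimethylsilyl member's at 25.2 kcal/mol at B3LYP/def2-SVP: the dimethylcarbamoyl member has the lower one, by 2.4 kcal/mol.

At B3LYP-D3(BJ)/def2-SVP the barrier is 22.4 kcal/mol for the dimethylcarbamoyl member and 24.7 kcal/mol for the trimethylsilyl member; the dimethylcarbamoyl member's is the lower by 2.3 kcal/mol.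

The barriers move by -0.4 kcal/mol for the dimethylcarbamoyl member and by -0.5 kcal/mol for the trimethylsilyl member between B3LYP/def2-SVP and B3LYP-D3(BJ)/def2-SVP; the gap, the trimethylsilyl member's barrier less the dimethylcarbamoyl member's, goes from +2.4 kcal/mol to +2.3 kcal/mol: a move of 0.1 kcal/mol.

Over 368 counted pairs, made of 264 reactions of this class, a single barrier moves by a median of 0.5 kcal/mol, the gap of a pair by a median of 0.2 kcal/mol, signs left aside; eight of ten gaps keep within 0.4 kcal/mol; of the 294 pairs whose gap is called at B3LYP/def2-SVP, the order is kept at B3LYP-D3(BJ)/def2-SVP by 290, turned round by none and too close to call for 4; this pair is one of those counted.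

When a further pair of the class is taken up, the gap at B3LYP/def2-SVP carries over to B3LYP-D3(BJ)/def2-SVP as it is, within 0.4 kcal/mol in eight cases of ten; a barrier by itself moves by 0.5 kcal/mol in the median, at least twice as far as a gap (0.2 kcal/mol); the 0.4 kcal/mol comes from the spread of the gaps' moves and holds nothing of the error of either level.

For this pair the gap's move is 0.1 kcal/mol: within the 0.4 kcal/mol of eight in ten; the order of the two holds, with the dimethylcarbamoyl member the lower at B3LYP/def2-SVP as at B3LYP-D3(BJ)/def2-SVP.

How often such an estimate holds was counted on some computed cases of the class; for further cases it may hold less often.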